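In `CCC[C:3]#[N+:4][S-:2].CS[C:5](C)=[CH2:9]>>CCC[C:3]1=[N:4][S:2][C@@:5](C)(SC)[CH2:9]1` two bonds have to be made, C3-C9 and S2-C5, and two others give up bond order, C3-N4 and C9-C5. C3-N4 drops from a triple to a double bond, and C9-C5 drops to a single bond. No atom leaves either molecule, so the product is an adduct of the two. One molecule carries a propyl group on C3, and C3 is triply bonded to N4. N4 bears a formal positive charge and is bonded to S2, which bears a formal negative charge. The two ends of this three-atom unit, C3 and S2, are the atoms that take on new bonds, and N4 in the middle takes on none. The other molecule is an alkene with two different ends: a methylene end, C9, and C5, which carries a methyl group and a methylthio group. The labels pair the ends: the methylene carbon C9 goes to C3, and C5 goes to S2. S2 and the methylthio group therefore end up both on C5, which in the product carries four different groups: S2, the methylthio group, the methyl group and C9. Counting round the product gives a five-membered ring of C3, N4, S2, C5 and C9. C3 keeps its propyl group, N4 and S2 stay joined by a single bond, and both formal charges of the reactant are absent from the product as drawn. What the drawings leave open is how high the barrier to this ring formation lies.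

Each number in a solvent rests on single points at the gas-phase geometries, in electronic energy at B3LYP-D3(BJ)/def2-SVP, and is set against the gas phase; the barrier is counted from the complex of the two partners; up to 0.5 kcal/mol counts as about the same. For this ring formation the calculation gives a barrier of 13.7 kcal/mol in the gas phase. C9 keeps its two hydrogens and becomes the ring methylene between C3 and C5. The conductor-like model leaves the barrier unchanged to the tenth of a kcal/mol in acetonitrile and raises it by 0.1 kcal/mol in toluene: both count as about the same as in the gas phase. C5 keeps its methyl and methylthio groups through the step. SMD lowers the barrier by 0.1 kcal/mol in acetonitrile and leaves it unchanged to the tenth of a kcal/mol in toluene: both count as about the same as in the gas phase. For each solvent the two continuum models, the conductor-like one and SMD, give barriers within 0.5 kcal/mol of each other. By charge is meant the IAO charge. The labelled atoms are, as drawn, the carbon C3, the nitrogen N4 and the sulfur S2 of the one molecule and the alkene carbons C5 and C9 of the other; at them C3-C9 and S2-C5 form, C3-N4 drops from a triple to a double bond, and C9-C5 drops to a single bond. Signs aside, the labelled atoms bear about as much charge at the transition state as at the reactant end of the path. Take 100 steps computed alike whose labelled atoms bear about as much charge, signs aside, at the transition state: acetonitrile in the conductor-like model lowers the barrier in 48 of them, leaves it about the same in 35 and raises it in 17; this step is among the 35 with about the same barrier; in SMD acetonitrile leaves this step's barrier about the same.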